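Begin with what the forecaster could see, and what not. The forecaster saw the structures, the bonds that change, the level and the medium, and it saw no number of the calculation. You start from the same drawing: `C[C@@]1(C(F)(F)F)C[C@@H:3]2[N:9]=[N:2][C@@:6]1(C)[N:1]=[N:4]2>>C[C@@]1(C(F)(F)F)C[CH:3]=[N:9][N:2]=[C:6]1C.[N:4]#[N:1]`. As drawn, from left to right, this step is a retro-Diels-Alder loss of dinitrogen from the bicyclic adduct of an azine and an alkene.

What can you read off the drawing? The reactant is bicyclic, with bridgeheads C3 and C6. Three bridges join them: the azo unit of N1 and N4, the azo unit of N9 and N2, and a two-carbon bridge. That bridge holds a methylene group and a quaternary carbon bearing a methyl and a trifluoromethyl group. C6 carries a methyl group, and C3 carries a hydrogen. C6-N1 and N4-C3 break, and N1-N4 rises to a triple bond as dinitrogen leaves. In the six-membered ring that remains, C6-N2 and C3-N9 each rise to a double bond, and N9-N2 drops to a single bond.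

How high should the barrier be? The forecaster reasoned that a very stable diatomic leaves and a conjugated system forms, and it reasoned that the push should be strong. The forecaster argued that the saturated quaternary carbon would temper that push. The forecaster inferred a barrier height from this balance.

Would the two breaking bonds stretch alike? The forecaster expected C6-N1 to stretch farther than N4-C3. The forecaster reasoned that C6 would stabilize partial positive or radical character with the help of its methyl group. C3 should be less able to do so with only its hydrogen, and the forecaster mistakenly took the trifluoromethyl group to pull density away from that side, though the carbon that bears the group is bonded to C6, not C3. The forecaster judged that each bond would have its own length at the transition state.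

And the look of the transition state? The forecaster concluded that it would resemble the reactant and be early because the step should release so much energy.

Now to the calculation. The level is ωB97M-V/def2-TZVP//B3LYP-D3(BJ)/def2-SVP in the gas phase and the energies are given in electronic energy, unless something else is named; a barrier is counted from the minimum at the reactant end of the path. What stands between the reactant and the saddle point? The calculation gives a barrier in electronic energy above the minimum at the reactant end of the path at ωB97M-V/def2-TZVP//B3LYP-D3(BJ)/def2-SVP in the gas phase that comes to 12.0 kcal/mol. The blind forecast of 20.0 kcal/mol for the barrier in electronic energy above the minimum at the reactant end of the path at ωB97M-V/def2-TZVP//B3LYP-D3(BJ)/def2-SVP in the gas phase was 8.0 kcal/mol too high. The balance of the whole step is a reaction energy of -38.7 kcal/mol in electronic energy between the minima at the two ends of the path at ωB97M-V/def2-TZVP//B3LYP-D3(BJ)/def2-SVP in the gas phase.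

Next come the two breaking bonds. The path starts with C6-N1 measuring 1.49 Å at the reactant end of the path and N4-C3 measuring 1.47 Å. Go to the saddle point and you find C6-N1 measuring 1.84 Å at the transition state. The forecast of 2.15 Å for C6-N1 was 0.31 Å too long. And the partner bond? The same structure has N4-C3 measuring 1.78 Å. The forecast of 1.95 Å for N4-C3 was 0.17 Å too long.

Lengths tell you part of the story, and bond orders add the rest. By bond order is meant the Wiberg bond order in the IAO basis, by charge the IAO charge, at B3LYP-D3(BJ)/def2-SVP. For the breaking pair, the bond order of C6-N1 at the transition state, 0.54, and that of N4-C3, 0.59, are about the same. Around the ring, the saddle point has a bond order of 1.26 for C6-N2 at the transition state, a bond order of 1.26 for C3-N9 and a bond order of 1.56 for N9-N2. The departing nitrogen pair stands at a bond order of 2.34 for N1-N4. On that pair the calculation has a charge of -0.12 e on N1 at the reactant end of the path, next to a charge of -0.06 e on N1 at the transition state. Its partner atom carries a charge of -0.11 e on N4 at the reactant end of the path, beside a charge of -0.04 e on N4 at the transition state.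

How far have the bonds come by the saddle point? C6-N1 has covered 43% of the way to its product bond order, and N4-C3 has covered 40% of the way to its product bond order. C6-N1 and N4-C3 are about equally far along at the transition state, and the two breaking bonds have made 42% of their change in bond order on average at the transition state. The path runs in one stage. The blind forecast that the transition state would be early does not hold: the saddle point is central.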